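`C/[CH:8]=[CH:9]/[CH:7]=[CH2:1].C[C:4]#[C:5]C#N>>C[C@@H:8]1[CH:9]=[CH:7][CH2:1][C:5](C#N)=[C:4]1C`

`CS(=O)(=O)/[CH:8]=[CH:9]/[CH:7]=[CH2:1].C[C:4]#[C:5]C#N>>CS(=O)(=O)[C@H:8]1[CH:9]=[CH:7][CH2:1][C:5](C#N)=[C:4]1C`

The two reactions drawn here belong to one class: read from left to right, each is a Diels-Alder reaction with an alkyne as the dienophile.

The methyl member and the methylsulfonyl member share one dienophile, `C[C:4]#[C:5]C#N`, an alkyne with a methyl group on C4 and a cyano group on C5. They also share the four-carbon chain of the diene: the methylene end C1 is joined to C7, C7 to C9, and C9 to C8, with double bonds drawn at C1-C7 and C9-C8. Two bonds form in each reaction, C1-C5 and C8-C4, and no bond is drawn as breaking. In the same step, C7-C9 rises to a double bond, C1-C7 drops to a single bond and C9-C8 drops to a single bond. C5-C4, a triple bond in the alkyne, is drawn as a double bond in the product.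

One group differs, and it sits directly on C8, an atom that takes on a new bond. In the methyl member, C8 carries a methyl group. In the methylsulfonyl member, C8 carries a methylsulfonyl group, attached through sulfur, which also bears two oxygens and a methyl group.

Each product is a six-membered carbocycle with the ring atoms C8, C9, C7, C1, C5 and C4. Its ring double bonds are C7-C9 and C5-C4, and C1 is a ring methylene.

Gaps of 1.0 kcal/mol or less are left uncalled; one set of geometries, from B3LYP-D3(BJ)/def2-SVP, serves both kinds of energy, and the harmonic frequencies come from there too; all barriers here come from one level, B3LYP-D3(BJ)/def2-SVP, in the gas phase; the two barriers have the same kind of zero: the separated molecules; 298.15 K and 1 atm, ideal gas, are the conditions of the free energies; two freely moving molecules have become one body at the saddle point, which trades translation and rotation for vibration, and the free energy counts this trade where the electronic energy does not.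

In electronic energy the barrier is 18.7 kcal/mol for the methyl member and 14.5 kcal/mol for the methylsulfonyl member: the two lie 4.2 kcal/mol apart, and the methylsulfonyl member has the lower barrier.

In free energy, the methyl member has a barrier of 32.2 kcal/mol and the methylsulfonyl member one of 28.7 kcal/mol, a gap of 3.5 kcal/mol with the methylsulfonyl member as the lower.

Going from electronic energy to free energy, the barrier of the methyl member moves by +13.5 kcal/mol, that of the methylsulfonyl member by +14.2 kcal/mol; taken as the methylsulfonyl member's barrier less the methyl member's, the gap is -4.2 kcal/mol in electronic energy and -3.5 kcal/mol in free energy, a move of 0.7 kcal/mol.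

Taking the counted pairs of the class together, 215 pairs of 239 reactions, the median size of a barrier's move is 12.5 kcal/mol, that of a gap's move 0.4 kcal/mol; 0.7 kcal/mol or less is the move of eight gaps in ten; of the 138 pairs with a called gap in electronic energy the order is the same in free energy for 126, the other way round for none and too close to call for 12; this pair is among those counted.

If a further pair of this class is in question, the gap in electronic energy carries over to free energy as it is, within 0.7 kcal/mol in eight cases of ten; a barrier by itself moves by 12.5 kcal/mol in the median, at least twice as far as a gap (0.4 kcal/mol); what is counted is what the change of the kind of energy does to a pair's gap, not the error of the harmonic treatment.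

Here the gap moves by 0.7 kcal/mol, which is within the allowance of 0.7 kcal/mol; and the order stands: the lower barrier is the methylsulfonyl member's in electronic energy and in free energy.

How often such an estimate holds was counted on some computed cases of the class; for further cases it may hold less often.

Outside that comparison, on the same geometries, the more reliable ωB97M-V/def2-TZVP gives electronic barriers of 23.6 kcal/mol for the methyl member and 22.4 kcal/mol for the methylsulfonyl member. In free energy, by the same corrections as above, they become 37.1 kcal/mol for the methyl member and 36.6 kcal/mol for the methylsulfonyl member, so there the two barriers are too close to rank.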